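Notes to self on the addition of `CC(C)=[NH+][O-]` to `C#CC`, giving `CC1=CC(C)(C)NO1`. The forecaster saw the drawn structures, the bonds that change, and the method to be used. It saw no energy, no length and no bond order from the calculation.

What the drawings say. With labels the reaction is `C[C:2](C)=[NH+:5][O-:7].C[C:6]#[CH:3]>>C[C:6]1=[CH:3][C:2](C)(C)[NH:5][O:7]1`. In the first reactant C2 carries two methyl groups and is double-bonded to N5. N5 carries a hydrogen and a formal positive charge, and O7 on N5 carries the formal negative charge. In the second reactant C6 bears a methyl group and is triple-bonded to C3, which bears a hydrogen. C2-C3 forms and C6-O7 forms. The product is one molecule, a ring of five atoms made of C6, C3, C2, N5 and O7.

Now the forecaster's reasoning on the barrier. The forecaster reasoned from what it would expect for the unsubstituted parent case with simple alkynes. It thought that the two methyl groups on C2 would stabilise the first reactant and would hamper the carbon that has to pyramidalise. That should push the barrier upward. The forecaster judged that this penalty would stay limited because C2 meets the unsubstituted end of the alkyne. It expected the methyl group on C6 to add only a slight further increase.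

On the position of the transition state, the forecaster argued that a pi bond of the alkyne would be traded for two sigma bonds. It expected strong energy release from that trade. The forecaster concluded that the transition state would therefore lie close to the reactants, with both new bonds expected to be long against their final values.

On the two lengths, the forecaster assumed typical values for additions of this kind as a baseline. The methyl groups on C2 were expected to hold C2-C3 back and stretch it. The forecaster thought that the methyl group on C6 would stabilise partial positive charge there and would help O7 to attack. C6-O7 should then be the shorter contact of the two.

The RGD1 data set gives the saddle point and the energies: electronic energies at B3LYP-D3/TZVP in the gas phase, each side as the set optimised it, each molecule on its own. Ours, on the set's geometries, are the bond orders (Wiberg, IAO basis) and the IAO charges, at B3LYP-D3(BJ)/def2-SVP. The set assigned the saddle point to this reaction with a trained classifier, and it reports no path followed from it at a DFT level.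

Geometry comes ahead of the energies in these notes. At the carbon-carbon contact the optimised saddle point has C2-C3 measuring 2.16 Å at the transition state. On that distance: the forecast of 2.27 Å for C2-C3 came out 0.11 Å too long, which counts as a hit. The carbon-oxygen contact shows C6-O7 measuring 2.15 Å. The forecast of 2.12 Å for C6-O7 came out 0.03 Å too short, which counts as a hit.

Next question: how much bonding sits in these two contacts? By the Wiberg numbers, the bond order of C2-C3 at the transition state, 0.35, and that of C6-O7, 0.31, are about the same. As shares of each bond's change: C2-C3 has made 36% of its change in bond order at the transition state, and C6-O7 has made 29% of its change in bond order. The three bonds that were there in the reactants are worth noting too. The analysis assigns a C2-N5 bond order of 1.34 at the transition state, an N5-O7 bond order of 1.20 and a C6-C3 bond order of 2.48. For the two new bonds as a pair, on average the two forming bonds stand at 32% of their change in bond order. Where the saddle point sits between the two sides: the blind forecast that the transition state would be early holds: the saddle point is early.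

Energies to finish. For the whole step the data set has a reaction energy that comes to -40.4 kcal/mol. The way back from the ring costs a reverse barrier of 55.8 kcal/mol above the product. In the forward direction the calculation finds a 15.4 kcal/mol barrier above the separate reactants. For this height, the blind forecast of 15.0 kcal/mol for the barrier came out 0.4 kcal/mol too low, which counts as a hit.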